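`[Pd+:2]<-1([CH2:4][CH2:1]c2cc(cc(C(=O)Nc3cccc(-c4nnn[nH]4)c3)c2)C#N)<-[P:5](C(C)C)(CC[P:3]1(C(C)C)C(C)C)C(C)C`

Our organic partner is an alkyl chain, C4-C1, fixed to Pd2 through C4, and C1 carries an aryl ring. That ring bears a nitrile and an amide, and the amide nitrogen leads to another aryl ring ending in a tetrazole. Here is the step on our board: `[Pd+:2]<-1([CH2:4][CH2:1]c2cc(cc(C(=O)Nc3cccc(-c4nnn[nH]4)c3)c2)C#N)<-[P:5](C(C)C)(CC[P:3]1(C(C)C)C(C)C)C(C)C>>[PdH+:2]<-1<-2(<-[CH:1](c3cc(cc(c3)C(Nc3cccc(c3)-c3[nH]nnn3)=O)C#N)=[CH2:4]2)<-[P:5](CC[P:3]1(C(C)C)C(C)C)(C(C)C)C(C)C`. What happens here is a beta-hydride elimination at cationic palladium. Arrows in the drawing mark atoms through which ligands lend electrons to the metal, and arrows from neighbouring carbons stand together for one side-on hold. The source of the energies and coordinates is the neural network potential OrbMol v2. Now we read what sits on the metal. At the start Pd2 carries bis(diisopropylphosphino)ethane. Its ethane bridge ties P3 to P5 and closes a chelate ring through Pd2. The drawing leaves it out, but at the start H1 and C1 are already held by Pd2, an agostic contact. The whole is a cation with one charge, taken without a counterion. As drawn, Pd2-H1 forms, and C1-H1 breaks; C1 joins Pd2 as part of the bound alkene. On Pd2, C4 lies opposite P5 at the start and the former H1 opposite P3 at the end; forms with the ligands rearranged were not examined.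

Given the drawing, the type of step and a note on the start, and no number, the forecaster read the start as a cationic square plane, with the primary alkyl carbon C4 opposite P5 and the agostic bond from C1 to H1 filling the site opposite P3. That bond was already drawn toward the electron-poor metal and stretched, so it judged that little reorganisation remained and that only a small barrier separated this form from the hydride-olefin complex. It disliked placing the new hydride opposite P3, a poor arrangement with two strong donors facing each other, though it reasoned that the electron-rich diphosphine would help by feeding the metal and favouring back-donation to the olefin. The nitrile and amide made the styrene-like olefin a reasonable acceptor, it thought, while the aryl group added crowding near the metal and conjugation offered some compensation once the ring had turned. The distant tetrazole seemed to matter little unless it folded back, which looked unlikely in this step. All this pointed to a mildly uphill reaction, with the agostic alkyl still slightly preferred and a barrier only a little above the start. An uphill step called for a late saddle resembling the hydride, with the bond from H1 to Pd2 nearly formed and the bond from C1 to H1 substantially broken.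

Now we put the calculation on the board, starting with the travelling hydrogen. C1-H1 moves from 1.19 Å before the step to 1.69 Å in the transition structure; for C1-H1 at the saddle point the forecast was 1.55 Å, 0.14 Å too short. At the transition state Pd2-H1 is 1.59 Å, after the step 1.57 Å, and the forecast of 1.62 Å for Pd2-H1 in the transition state turned out 0.03 Å too long. We follow the heavy atoms around it next. Pd2-C1 moves from 2.34 Å before the step to 2.28 Å in the transition state. Pd2-C4 goes from 2.04 Å before the step to 2.15 Å at the saddle point and to 2.29 Å after the step. Before the step C4-C1 is 1.50 Å, at the transition state 1.41 Å, after the step 1.36 Å. We turn to the chelate arms: at the transition state Pd2-P3 is 2.33 Å; it is 2.26 Å before the step and 2.37 Å after the step, and Pd2-P5 goes from 2.36 Å through 2.30 Å at the saddle to 2.25 Å.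

OrbMol v2 aims to copy ωB97M-V/def2-TZVPD; a small network trained at that level on like steps corrected its electronic energies. These corrected energies are the ones we write down next. The scale is gas-phase electronic energy, from the starting form. We mark a saddle point 4.6 kcal/mol above the start on the board. The barrier rests on one starting conformer. On the barrier the forecaster gave 4.5 kcal/mol, which is 0.1 kcal/mol too low. Counted from the start, the final form is 2.2 kcal/mol higher, and on end minus start the forecaster named 2.5 kcal/mol, which is 0.3 kcal/mol too high. In one direction, forward or back, the barrier is near the error of the method. Zero-point energy is not part of the electronic energies, and a hydrogen moves in this step.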